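Start from the drawing: `c1ccc(O[C@H]2C[C@@H:4]3[N:6]=[N:5][C@H:2]2[CH:8]=[N:1]3)cc1>>c1ccc(O[C@H]2C[CH:4]=[N:1][CH:8]=[CH:2]2)cc1.[N:5]#[N:6]`. The two bridgehead carbons each carry one nitrogen of the azo bridge, N5 on C2 and N6 on C4. C2 is also bonded to C8 and C4 to N1, and these two atoms make up the imine bridge. The phenoxy group sits on the ring carbon next to C2, and a methylene links that carbon to C4. Two bonds must break, C2-N5 and N6-C4, and the nitrogen pair leaves as dinitrogen, with N5-N6 rising to a triple bond. In the remaining ring, C2-C8 rises to a double bond, C4-N1 rises to a double bond, and N1-C8 drops to a single bond. That ring, as drawn, is six-membered.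

As drawn, from left to right, this step is a retro-Diels-Alder loss of dinitrogen from the bridged adduct of an azine and an alkene or allene.

The forecaster reasoned that both carbon-nitrogen bonds would have to break together, and that this should make the frame thermally robust. It argued that the imine bridge should ease the climb somewhat, since conjugation would grow as the bonds lengthen. For the step as a whole, the forecaster expected the formation of free dinitrogen to dominate the energy. The conjugation of the new double bonds should add to that.

For the numbers, unless something else is named, an energy here is an electronic energy at ωB97M-V/def2-TZVP on geometries from B3LYP-D3(BJ)/def2-SVP in the gas phase and a barrier is counted from the reactant at its lowest located minimum. The calculation gives an 11.4 kcal/mol barrier at ωB97M-V/def2-TZVP//B3LYP-D3(BJ)/def2-SVP in the gas phase, in electronic energy, above the reactant at its lowest located minimum. The blind forecast of 33.0 kcal/mol for the barrier in electronic energy above the reactant at its lowest located minimum at ωB97M-V/def2-TZVP//B3LYP-D3(BJ)/def2-SVP in the gas phase turned out 21.6 kcal/mol too high.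

The same saddle point can be quoted in other kinds of energy. With zero-point energy it shows a 9.5 kcal/mol barrier at ωB97M-V/def2-TZVP//B3LYP-D3(BJ)/def2-SVP in the gas phase, in electronic energy with zero-point energy, above the reactant at its lowest located minimum. The enthalpy of activation is the heat content of the saddle point minus that of the reactant, with vibrations and thermal motion included. Here the enthalpy count comes to a 9.8 kcal/mol barrier at ωB97M-V/def2-TZVP//B3LYP-D3(BJ)/def2-SVP in the gas phase, in enthalpy, above the reactant at its lowest located minimum. Free energy enters with a 9.2 kcal/mol barrier at ωB97M-V/def2-TZVP//B3LYP-D3(BJ)/def2-SVP in the gas phase, in free energy (harmonic, 1 atm), above the reactant at its lowest located minimum. Treating the low modes after Grimme gives a 9.2 kcal/mol barrier at ωB97M-V/def2-TZVP//B3LYP-D3(BJ)/def2-SVP in the gas phase, in free energy (low modes after Grimme, 1 atm), above the reactant at its lowest located minimum. The other standard state brings a 9.2 kcal/mol barrier at ωB97M-V/def2-TZVP//B3LYP-D3(BJ)/def2-SVP in the gas phase, in free energy (harmonic, 1 M), above the reactant at its lowest located minimum, and with the Grimme treatment as well there is a 9.2 kcal/mol barrier at ωB97M-V/def2-TZVP//B3LYP-D3(BJ)/def2-SVP in the gas phase, in free energy (low modes after Grimme, 1 M), above the reactant at its lowest located minimum.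

The count can also start somewhere else. Taking the end of the path as the zero yields an 11.1 kcal/mol barrier at ωB97M-V/def2-TZVP//B3LYP-D3(BJ)/def2-SVP in the gas phase, in electronic energy, above the minimum at the reactant end of the path.

Now to where the step leads. The step shows a -33.2 kcal/mol reaction energy at ωB97M-V/def2-TZVP//B3LYP-D3(BJ)/def2-SVP in the gas phase, in electronic energy, between the separate, relaxed molecules of the two sides. The blind forecast of -45.0 kcal/mol for the reaction energy in electronic energy between the separate, relaxed molecules of the two sides at ωB97M-V/def2-TZVP//B3LYP-D3(BJ)/def2-SVP in the gas phase turned out 11.8 kcal/mol too low. The path has a -35.0 kcal/mol reaction energy at ωB97M-V/def2-TZVP//B3LYP-D3(BJ)/def2-SVP in the gas phase, in electronic energy, between the minima at the two ends of the path. It also has a -32.8 kcal/mol reaction energy at B3LYP-D3(BJ)/def2-SVP in the gas phase, in electronic energy, between the minima at the two ends of the path.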